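The question is how the bonds change along the path of `C[Se@@:2](=[O:8])[CH2:1][CH2:5]c1ccc(Br)cc1>>C[Se:2][OH:8].Brc1ccc([CH:5]=[CH2:1])cc1`, where the transition state lies and how high the barrier is.

At the reactant end of the path stands `C[Se@@:2](=[O:8])[CH2:1][CH2:5]c1ccc(Br)cc1`. Se2 carries three groups as drawn: a methyl group, O8 through a double bond, and C1. C1 is a methylene carbon joined to Se2 and to C5. C5 carries H5, a second hydrogen and a benzene ring, and that ring has a bromine atom opposite the point of attachment. The chain from H5 to O8 runs through C5, C1 and Se2.

The right-hand side holds two molecules, `C[Se:2][OH:8]` and `Brc1ccc([CH:5]=[CH2:1])cc1`. On comparing the two sides, one bond forms and two break: H5-O8 forms, H5-C5 breaks and C1-Se2 breaks. C5-C1 rises to a double bond, and Se2-O8 drops to a single bond. In the first product, the former H5 sits on O8, O8 sits on Se2, and Se2 keeps its methyl group. In the second product, C5 keeps the ring and its second hydrogen, and C1 is the methylene end of the new double bond. Three things remain open from the drawing alone: the place of the transition state, the height of the barrier and the order of the bond changes.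

As drawn, from left to right, this step is a selenoxide syn elimination.

Unless something else is named, an energy here is an electronic energy at B3LYP-D3(BJ)/def2-SVP in the gas phase, and a barrier is counted from the minimum at the reactant end of the path. By bond order is meant the Wiberg bond order in the IAO basis, by charge the IAO charge.

The bonds to look at are H5-O8, H5-C5 and C1-Se2. In the calculation, 24% into the stretch of the path in which the bonds change, the electronic energy at B3LYP-D3(BJ)/def2-SVP in the gas phase stands at 12.6 kcal/mol above the minimum at the reactant end of the path; H5-O8 is 1.66 Å long (bond order 0.14), H5-C5 is 1.14 Å long (0.77), C1-Se2 is 2.27 Å long (0.72).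

Where does the transition state lie? The transition state comes at 40% of the stretch of the path in which the bonds change. The climb to this point comes out as an 18.4 kcal/mol barrier in electronic energy above the minimum at the reactant end of the path at B3LYP-D3(BJ)/def2-SVP in the gas phase. Beside it stands a 24.7 kcal/mol barrier in electronic energy above the minimum at the reactant end of the path at ωB97M-V/def2-TZVP//B3LYP-D3(BJ)/def2-SVP in the gas phase.

How far have the bond changes come there? Judged by how far the bond changes have come at the transition state, 45% on average (under 40% early, over 60% late), the transition state is central; the per cent of the stretch says where it lies on the way, which is another measure.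

Do H5-C5 and H5-O8 change together or one after the other? Along the path H5-C5 and H5-O8 change together. And how do these two stand at the transition state? At the transition state, H5-C5 and H5-O8 are about equally far along. Where does C1-Se2 reach the midpoint of its change? C1-Se2 reaches half of its change at 45% of the stretch of the path in which the bonds change. The path has a single stage.

Then the same three bonds again: H5-O8, H5-C5 and C1-Se2. On the computed path, 96% into the stretch of the path in which the bonds change, the electronic energy at B3LYP-D3(BJ)/def2-SVP in the gas phase stands at 0.4 kcal/mol below the minimum at the reactant end of the path; H5-O8 is 0.98 Å long (bond order 0.82), H5-C5 is 2.01 Å long (0.05), C1-Se2 is 2.87 Å long (0.10).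

The point at 96% of that stretch is not the path's end: its energy stands 6.2 kcal/mol above the minimum at the product end of the path. The calculation gives a reaction energy of -6.6 kcal/mol in electronic energy between the minima at the two ends of the path at B3LYP-D3(BJ)/def2-SVP in the gas phase.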